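How do the atoms of this ketene and propyne connect, and which bonds change on the way to the ring?

Start from the drawing, `CC(C)[C:9]([C:2](C)=[O:5])=[C:3]=[O:7].C[C:6]#[CH:1]>>CC(C)[c:9]1[c:2](C)[o:5][cH:1][c:6](C)[c:3]1=[O:7]`.

The step drawn here, read from left to right, is a [4+2] cycloaddition of an alpha-oxoketene with an alkyne to a 4H-pyran-4-one.

Take the groups atom by atom. In the ketene partner, C9 carries an isopropyl group and two further carbons. One of these is C3, the ketene carbon, doubly bonded to both C9 and O7. The other is C2, the carbonyl carbon of an acetyl group, which bears a methyl group and a double bond to O5. In the alkyne, C6 carries a methyl group, and C1, at the other end of the triple bond, carries a hydrogen.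

Two bonds form. O5-C1 joins the carbonyl oxygen to the hydrogen-bearing end of the alkyne, and C3-C6 joins the ketene carbon to the methyl-bearing end. O5-C2 drops to a single bond, C9-C3 drops to a single bond, and C2-C9 rises to a double bond. C1-C6, a triple bond in the alkyne, is a double bond in the product. In `C[c:2]1[o:5][cH:1][c:6](C)[c:3](=[O:7])[c:9]1C(C)C`, the ring has six atoms, running O5, C1, C6, C3, C9, C2 and back to O5.

The barriers told here are electronic energies, all at B3LYP-D3(BJ)/def2-SVP; a solvent model enters by single points alone, on the geometries optimised in the gas phase; every barrier is taken from the separated molecules.

The barrier of this step is 20.3 kcal/mol in the gas phase, 23.0 kcal/mol in a conductor-like polarizable continuum model of acetonitrile, a shift of +2.7 kcal/mol with the change of medium.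

Across the 277 steps counted in this class, the median of the shifts is +2.6 kcal/mol, and +1.4 kcal/mol to +3.3 kcal/mol is the span of eight in ten; this step is one of the counted; it lies within that span.

Turning to a further step of this class, the estimate of the barrier in the conductor-like model of acetonitrile is the value in the gas phase plus 2.6 kcal/mol; that estimate has a margin of 1.2 kcal/mol (so far does the span reach from its median); the margin speaks of the shift alone and leaves open whether the continuum model is right.

Carried out on this step, the rule gives 20.3 kcal/mol plus 2.6 kcal/mol, that is 22.9 kcal/mol; the calculation in the conductor-like model of acetonitrile gives 23.0 kcal/mol; the gap, 0.1 kcal/mol, lies inside the margin; with nothing added the gap would be 2.7 kcal/mol. On the same geometries the more reliable ωB97M-V/def2-TZVP gives this step a gas-phase barrier of 27.4 kcal/mol.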